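Which groups sit on or next to the reacting atoms in `C[C@@H:7]1[CH:2]=[C:6](c2cccc(F)c2)[CH2:5][S:9]1(=O)=O>>C/[CH:7]=[CH:2]/[C:6](c1cccc(F)c1)=[CH2:5].O=[S:9]=O`? The left side is a ring of five atoms, four carbons and one sulfur. C7 carries a methyl group and one hydrogen, and it is the stereocentre of the drawing. Its neighbour C2 carries one hydrogen and is doubly bonded to C6. C6 carries a phenyl ring with a fluorine at a meta position. C5 is a methylene group bonded to S9. S9 stands between C7 and C5 and carries two doubly bonded oxygens.

Which bonds have to go? These are the two bonds that hold the sulfur in the ring: C7-S9 breaks and C5-S9 breaks. S9 leaves with its two oxygens as sulfur dioxide, and the one ring molecule becomes two molecules. Two bonds break, and no new bond joins atoms that were apart. Every species is drawn neutral.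

What becomes of the four carbons left behind? They stay linked in the order C7, C2, C6, C5, now as an open chain. C7-C2 rises to a double bond. C6-C5 rises to a double bond. C2-C6 drops to a single bond. The chain on the right is therefore a diene, with C7 and C5 at its two ends.

Where do the substituents end up? The methyl group stays on C7, at one end of the diene, and the fluorophenyl ring stays on C6, an inner carbon of the diene. C5 is a terminal methylene group on the right, with its two hydrogens. C7 is a stereocentre on the left and a doubly bonded carbon on the right, and the new double bond is drawn trans, with the methyl group and C6 on opposite sides of C7-C2.

How high does the saddle point of this step lie? Energies are electronic, at B3LYP-D3(BJ)/def2-SVP; the barrier is counted from the minimum at the reactant end of the path; each number in a solvent rests on single points at the gas-phase geometries and is set against the gas phase; 0.5 kcal/mol or less counts as about the same. The calculation finds a barrier of 19.3 kcal/mol in the gas phase.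

In the conductor-like model acetonitrile raises the barrier by 0.7 kcal/mol and toluene raises it by 0.5 kcal/mol: the second counts as about the same as in the gas phase. In SMD acetonitrile raises the barrier by 0.9 kcal/mol and toluene raises it by 0.5 kcal/mol: the second counts as about the same as in the gas phase. The conductor-like model and SMD lie within 0.5 kcal/mol of each other in the barrier, for each solvent.

By charge is meant the IAO charge. The labelled atoms are the carbons C7, C2, C6 and C5 and the sulfur S9: C7-S9 and C5-S9 break, C7-C2 and C6-C5 rise to double bonds, and C2-C6 drops to a single bond. Signs aside, the labelled atoms bear 0.59 e less charge at the transition state than at the reactant end of the path. Take 100 steps computed alike whose labelled atoms bear over 0.10 e less charge, signs aside, at the transition state: acetonitrile in the conductor-like model lowers the barrier in 31 of them, leaves it about the same in 35 and raises it in 34; this step is among the 34 with the higher barrier; in SMD acetonitrile raises this step's barrier. For steps of this kind the more reliable ωB97M-V/def2-TZVP puts the gas-phase barrier about 14 kcal/mol higher than B3LYP-D3(BJ)/def2-SVP does, which would make it about 33 kcal/mol for this step.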